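`C1CC1[N+:3](=[CH2:1])[O-:4].CN(C)C(=O)[C:8]#[N:9]`

A cyclopropyl group sits on the nitrogen N3 and a dimethylamide group on the carbon C8 in the reaction as drawn: `C1CC1[N+:3](=[CH2:1])[O-:4].CN(C)C(=O)[C:8]#[N:9]>>CN(C)C(=O)[C:8]1=[N:9][CH2:1][N:3](C2CC2)[O:4]1`. The step drawn here, read from left to right, is a 1,3-dipolar cycloaddition of a nitrone to a cyano group. One reactant, `[CH2:1]=[N+:3]([O-:4])C1CC1`, is the nitrone. Its three reacting atoms form the chain C1, N3, O4: C1 is a methylene end, double-bonded to N3, which carries a formal positive charge, and O4 is the terminal oxygen, with a formal negative charge. The other reactant, `CN(C)C(=O)[C:8]#[N:9]`, is a neutral molecule whose cyano group consists of the carbon C8 and the terminal nitrogen N9, joined by a triple bond; N9 bears no substituent. The product, `CN(C)C(=O)[C:8]1=[N:9][CH2:1][N:3](C2CC2)[O:4]1`, is a single molecule with no formal charges. Two bonds form: C1-N9 joins the methylene end to the cyano nitrogen, and O4-C8 joins the oxygen to the cyano carbon. No bond is lost outright. C1-N3 drops to a single bond, and the triple bond N9-C8 becomes a double bond that lies inside the new ring. That ring has five atoms: O4, C8, N9, C1 and N3. In this class two molecules become one; both reaction energies are taken between the separate, relaxed molecules of the two sides, the reactant side's energy being taken off the product side's; a single level serves throughout, B3LYP-D3(BJ)/def2-SVP in the gas phase, for geometries and harmonic frequencies too; 298.15 K, every species an ideal gas at 1 atm; the entropy term means minus the temperature times the entropy of the product side less that of the reactant side, so lost entropy shows as a plus. The electronic reaction energy of this step, -25.9 kcal/mol, becomes -10.0 kcal/mol in free energy: the correction amounts to +15.9 kcal/mol. The entropy term alone comes to +13.1 kcal/mol: the product is one molecule where two moved and turned freely, and that motion is now vibration; zero-point energy and thermal enthalpy account for the other +2.8 kcal/mol of the correction. Over all 30,148 computed steps in which two molecules become one, whatever their class, none larger than 28 non-hydrogen atoms, the corrections have their median at +18.1 kcal/mol; +16.0 kcal/mol to +19.8 kcal/mol holds four in five; so the rule by the count of molecules reads, for a step of no known class: its electronic reaction energy plus 18.1 kcal/mol, with 2.1 kcal/mol as the margin. The margin is too narrow for some kinds of joining, though, whose correction is only about 15 kcal/mol. In this class by itself 69 steps are counted: a median correction of +16.5 kcal/mol, with four in five from +15.8 kcal/mol to +17.2 kcal/mol; the step told here stands inside that range. Knowing the class sharpens the estimate: add 16.5 kcal/mol to the electronic reaction energy of a further step to reach the one in free energy, margin 0.7 kcal/mol (how far that range reaches from its median: at least four in five of the counted steps stay within that margin); both margins are on the correction between the two kinds of energy, neither on the level's own error. Here the rule by the count of molecules yields -7.8 kcal/mol and the calculation -10.0 kcal/mol: a gap of 2.2 kcal/mol, outside that rule's margin of 2.1 kcal/mol. The class's rule yields -25.9 kcal/mol plus 16.5 kcal/mol, that is -9.4 kcal/mol, and leaves 0.6 kcal/mol to the computed -10.0 kcal/mol: inside the class's margin of 0.7 kcal/mol; here the class's rule comes nearer.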